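Two bonds carry this step, `[H]/[O+:9]=[C-:3]\[CH:2](C)[C:6](=O)C(C)C>>CC(C)[C:6](=O)/[C:3]([OH:9])=[CH:2]\C`: C6-C3 is the new bond and C6-C2 is lost. C6 is the carbonyl carbon that bears the isopropyl group. In the reactant it stands on C2, which also carries a methyl group and a hydrogen. C3 is joined to C2 and doubly bonded to O9, with a formal negative charge on C3 and a formal positive charge on O9, and O9 carries a hydrogen. In the product C6 stands on C3, and the formal charges are gone. C3-O9 drops to a single bond, which leaves a hydroxy group on C3, and C3-C2 rises to a double bond. The carbonyl group at C6 has travelled from one carbon to its neighbour.

At the saddle point three of the four labelled atoms form a ring, and a bond that changes lies outside it. That saddle point and the minima on both sides were optimised at B3LYP-D3(BJ)/def2-SVP in gas phase; M06-2X/def2-TZVP and ωB97M-V/def2-TZVP enter as single points on those geometries. How high is the barrier to this migration at each of the three levels? How far does the number differ from level to level?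

The energies need a convention: the level is B3LYP-D3(BJ)/def2-SVP in the gas phase and the energies are given in electronic energy, unless something else is named; a barrier is counted from the minimum at the reactant end of the path. The differences come ahead of the barriers themselves. Set against B3LYP-D3(BJ)/def2-SVP, M06-2X/def2-TZVP//B3LYP-D3(BJ)/def2-SVP moves the barrier, counted from the minimum at the reactant end of the path, by 0.9 kcal/mol, which counts as about the same, both in electronic energy in the gas phase. Now the other single-point level: set against B3LYP-D3(BJ)/def2-SVP, ωB97M-V/def2-TZVP//B3LYP-D3(BJ)/def2-SVP raises the barrier, counted from the minimum at the reactant end of the path, by 2.4 kcal/mol, both in electronic energy in the gas phase. For the passage of C6 from C2 to C3, with the saddle point and the minima on both sides kept as optimised at B3LYP-D3(BJ)/def2-SVP, the barrier in electronic energy above the minimum at the reactant end of the path in the gas phase comes to 16.7 kcal/mol at B3LYP-D3(BJ)/def2-SVP, 17.5 kcal/mol at M06-2X/def2-TZVP and 19.1 kcal/mol at ωB97M-V/def2-TZVP.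

The same question applies to the two ends of the path. The calculation finds a reaction energy in electronic energy between the minima at the two ends of the path at B3LYP-D3(BJ)/def2-SVP in the gas phase that comes to -49.7 kcal/mol. Next comes a reaction energy in electronic energy between the minima at the two ends of the path at M06-2X/def2-TZVP//B3LYP-D3(BJ)/def2-SVP in the gas phase that comes to -47.2 kcal/mol. The last of the three entries is a reaction energy in electronic energy between the minima at the two ends of the path at ωB97M-V/def2-TZVP//B3LYP-D3(BJ)/def2-SVP in the gas phase that comes to -45.0 kcal/mol.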